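`O=[C:2]=[CH:3]Cl.COC(OC)[CH:6]=[O:5]`

Two new bonds to make: C3-C6 forms and C2-O5 forms. No bond breaks; C3-C2 drops to a single bond and C6-O5 drops to a single bond. The whole change as drawn, for my own reference: `O=[C:2]=[CH:3]Cl.COC(OC)[CH:6]=[O:5]>>COC(OC)[C@H:6]1[C@H:3](Cl)[C:2](=O)[O:5]1`.

One molecule is chloroketene, `O=[C:2]=[CH:3]Cl`. C2 is its central carbon, doubly bonded on one side to an unlabelled oxygen and on the other to C3. C3 is the end carbon and carries one hydrogen and one chlorine.

The other molecule is dimethoxyacetaldehyde, `COC(OC)[CH:6]=[O:5]`. C6 is its carbonyl carbon and O5 its carbonyl oxygen. C6 carries one hydrogen, and its other neighbour is the acetal carbon, which has a hydrogen of its own and two methoxy groups. That acetal carbon has no label, and none of its bonds change.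

The product is `COC(OC)[C@@H:6]1[O:5][C:2](=O)[C@H:3]1Cl`, a lactone with a four-membered ring. Walking round that ring from the oxygen: O5, C2, C3, C6, and back to O5. So two ring atoms come from each molecule. C2 is now the lactone carbonyl carbon, and its unlabelled oxygen stays on it, outside the ring, doubly bonded. C3 ends up with its chlorine and its hydrogen, on the ring carbon next to the carbonyl carbon. C6 keeps its hydrogen and the dimethoxymethyl group, which stays whole, outside the ring, on the ring carbon bonded to O5. The chlorine and the dimethoxymethyl group therefore stand on neighbouring ring carbons. C3 and C6 are both drawn as stereocentres, each with a defined configuration.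

This reaction's class has a card, which rests on 36 reactions of our own computing; each is, as drawn, a [2+2] cycloaddition of a ketene with a carbonyl compound to a beta-lactone, and has a path that joins its two ends; all of them pair a monosubstituted ketene with an aliphatic aldehyde, and vary in the group on the ketene's end carbon and in the group that bears the formyl group. Energies are electronic energies at ωB97M-V/def2-TZVP//B3LYP-D3(BJ)/def2-SVP in the gas phase; a barrier counts from the separated molecules. On the card the middle eight tenths of the barriers run from 11.7 kcal/mol to 22.3 kcal/mol, around a median of 17.1 kcal/mol. The card's test on itself: each member is left out in turn and given the median of the others; the mean absolute error is 3.3 kcal/mol, and 44% of the estimates lie within two kcal/mol. Left out in its turn, this reaction is given 17.2 kcal/mol. Computed for this reaction itself, the barrier is 14.6 kcal/mol. That lies inside the span of the card's middle eight tenths. The estimate is 2.6 kcal/mol too high; this miss is smaller than the card's mean error, 3.3 kcal/mol. At the saddle point, for C3-C6 eight of ten of the card's reactions have 2.17 Å to 2.48 Å, the card estimates 2.31 Å, and the calculation gives 2.25 Å; for C2-O5 eight of ten of the card's reactions have 1.66 Å to 1.99 Å, the card estimates 1.87 Å, and the calculation gives 1.89 Å. As judged by how far its bonds have changed, the saddle point is early.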